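`O=C/[CH:2]=[CH:6]/[C:9](=[O:5])[NH:7]O`

I begin with the bonds. N7-C2 forms. N7-C9 breaks. That is the skeleton of the step, and I write it out whole: `O=C/[CH:2]=[CH:6]/[C:9](=[O:5])[NH:7]O>>O=C[CH:2]([CH:6]=[C:9]=[O:5])[NH:7]O`.

I read the reactant `O=C/[CH:2]=[CH:6]/[C:9](=[O:5])[NH:7]O` atom by atom. N7 carries a hydroxyl group and sits on the carbonyl carbon C9. C9 is joined to C6, and C6 is double-bonded to C2. C2 bears the aldehyde group. In the product `O=C[CH:2]([CH:6]=[C:9]=[O:5])[NH:7]O` the nitrogen has left C9 and stands on C2.

What does that do to the chain between them? C6-C2 drops to a single bond. C9-C6 rises to a double bond. O5 stays on C9, drawn double on both sides, and I leave that bond alone. C9 now holds two double bonds in a row.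

At the saddle point four of the labelled atoms, N7, C9, C6 and C2, form a ring. O5 stands outside it.

Now I need energies, and I fix the convention at once: unless something else is named, an energy here is an electronic energy at B3LYP-D3(BJ)/def2-SVP in the gas phase, and a barrier is counted from the minimum at the reactant end of the path. The saddle point and the minima on both sides were optimised there, and every other level is a single point on those geometries.

How high is the barrier, and how does the number differ from level to level? I commit to the full set: with the saddle point and the minima on both sides kept as optimised at B3LYP-D3(BJ)/def2-SVP, the barrier in electronic energy above the minimum at the reactant end of the path in the gas phase comes to 61.1 kcal/mol at B3LYP-D3(BJ)/def2-SVP, 62.1 kcal/mol at B3LYP/def2-SVP, 63.6 kcal/mol at M06-2X/def2-TZVP and 62.4 kcal/mol at ωB97M-V/def2-TZVP.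

What is the part of the dispersion term? The calculation finds that at B3LYP-D3(BJ)/def2-SVP, in electronic energy, the D3(BJ) dispersion term moves the barrier, counted from the minimum at the reactant end of the path, by 1.0 kcal/mol, which counts as about the same.

Next come the two levels with the other basis set. For one of them, in electronic energy in the gas phase, the change from B3LYP-D3(BJ)/def2-SVP to M06-2X/def2-TZVP//B3LYP-D3(BJ)/def2-SVP raises the barrier, counted from the minimum at the reactant end of the path, by 2.5 kcal/mol. For the other, in electronic energy in the gas phase, the change from B3LYP-D3(BJ)/def2-SVP to ωB97M-V/def2-TZVP//B3LYP-D3(BJ)/def2-SVP raises the barrier, counted from the minimum at the reactant end of the path, by 1.2 kcal/mol.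

Where does the product end lie? At the geometry's own level I get a reaction energy of 18.4 kcal/mol in electronic energy between the minima at the two ends of the path at B3LYP-D3(BJ)/def2-SVP in the gas phase. With the dispersion term left out there is a reaction energy of 19.4 kcal/mol in electronic energy between the minima at the two ends of the path at B3LYP/def2-SVP//B3LYP-D3(BJ)/def2-SVP in the gas phase. The third level in my list yields a reaction energy of 14.9 kcal/mol in electronic energy between the minima at the two ends of the path at M06-2X/def2-TZVP//B3LYP-D3(BJ)/def2-SVP in the gas phase. The fourth has a reaction energy of 14.6 kcal/mol in electronic energy between the minima at the two ends of the path at ωB97M-V/def2-TZVP//B3LYP-D3(BJ)/def2-SVP in the gas phase.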